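The bromo member is drawn as `C[CH2:9][OH:7].C[C@@H](Br)[CH:6]=[O:3]>>C[CH:9]=[O:7].C[C@@H](Br)[CH2:6][OH:3]`, and the (methoxycarbonyl)methyl member as `C[CH2:9][OH:7].COC(=O)C[C@H](C)[CH:6]=[O:3]>>C[CH:9]=[O:7].COC(=O)C[C@H](C)[CH2:6][OH:3]`. The pair shown is made of two reactions of a single class: each time, from left to right as drawn, an uncatalysed transfer of two hydrogens from an alcohol to a carbonyl group.

A single group separates the two drawings: the bromine atom of the bromo member is replaced by a (methoxycarbonyl)methyl group in the (methoxycarbonyl)methyl member. On the left-hand side of each member stand ethanol, in which C9 bears H9 and O7 bears H7, and an aldehyde, whose carbonyl carbon C6 is double-bonded to O3. On the right-hand side stand acetaldehyde, with C9 double-bonded to O7, and a primary alcohol, in which C6 bears the former H9 and O3 bears the former H7. The bonds H9-C6 and H7-O3 are new on the right-hand side, and H9-C9 and O7-H7 are lost. C9-O7 rises to a double bond, and C6-O3 drops to a single bond. The changed group stands on none of the atoms whose bonds change. It is attached to the carbon joined to C6, in the aldehyde on the left-hand side and in the alcohol on the right-hand side, one atom removed from C6 and two from O3. In the (methoxycarbonyl)methyl member, the attachment is through a methylene carbon that carries the ester group. C9 and O7 belong to the other molecule on each side.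

What is compared throughout is the reaction energy at B3LYP-D3(BJ)/def2-SVP in the gas phase; which member has the lower, that is the more negative, reaction energy is said only for differences above 1.0 kcal/mol; for both members the reaction energy is taken between the separate, relaxed molecules of the two sides, right-hand side less left-hand side; reactants and products keep the structures optimised at B3LYP-D3(BJ)/def2-SVP, where their harmonic frequencies are computed as well; zero-point correction means adding, for each molecule, the energy that its harmonic vibrations keep at absolute zero. For the reaction energy in electronic energy the calculation returns -4.1 kcal/mol for the bromo member and -3.4 kcal/mol for the (methoxycarbonyl)methyl member, 0.7 kcal/mol from each other: no lower member is named. In the zero-point-corrected energy the reaction energy of the bromo member is -4.3 kcal/mol and that of the (methoxycarbonyl)methyl member -2.8 kcal/mol: a difference of 1.5 kcal/mol, and the bromo member lies lower. On paper, the (methoxycarbonyl)methyl member's reaction forwards and the bromo member's backwards add up to an exchange, whose energy is the (methoxycarbonyl)methyl member's reaction energy less the bromo member's. Between electronic energy and the zero-point-corrected energy the shifts in reaction energy are -0.2 kcal/mol for the bromo member, +0.6 kcal/mol for the (methoxycarbonyl)methyl member; the difference was +0.7 kcal/mol and becomes +1.5 kcal/mol: a change of 0.8 kcal/mol. The count for this class covers 242 pairs built from 215 reactions: this change of the kind of energy shifts a reaction energy by 0.3 kcal/mol and the difference within a pair by 0.2 kcal/mol, median sizes; in eight pairs out of ten the difference changes by at most 0.4 kcal/mol; 153 pairs can be ranked in electronic energy, and in the zero-point-corrected energy the ranking is unchanged in 145, reversed in none and lost, as too close, in 8; the pairs counted for the class include this pair. Given a further pair from this class, no correction is applied: the difference in electronic energy is taken over in the zero-point-corrected energy, and eight times out of ten that misses by 0.4 kcal/mol or less; in 145 of the 153 ranked pairs the lower member stays the same; a difference changes by 0.2 kcal/mol in the median, a reaction energy on its own shifts by 0.3 kcal/mol: more, though not twice as much; the accuracy of the harmonic treatment is not what these counts test. For this pair the rule is off by 0.8 kcal/mol, a miss outside the 0.4 kcal/mol that covers eight pairs in ten; the call is too close in electronic energy; in the zero-point-corrected energy the lower reaction energy belongs to the bromo member.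

How often such an estimate holds was counted on some computed cases of the class; for further cases it may hold less often.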